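Which bonds have to be made, and which broken, in `CCC(=O)[N-:6][N+:8](C)=[CH2:3].Br[C:7]#[CH:9]>>CCC(=O)[N:6]1[N:8](C)[CH2:3][C:7](Br)=[CH:9]1`? As drawn, from left to right, this step is a 1,3-dipolar cycloaddition of an azomethine imine to an alkyne. Two bonds have to be made: C3-C7 forms, and N6-C9 forms. Is anything broken outright? No, nothing in the drawing comes apart; C3-N8 drops to a single bond and C7-C9 drops to a double bond.

Now, what are you looking at? The left-hand molecule is an open chain of three reacting atoms: C3, N8 and N6. C3 is a methylene carbon, joined by a double bond to N8. N8 carries the formal positive charge and a methyl group, and it is also bonded to N6. N6 carries the formal negative charge and a propanoyl group, whose carbonyl carbon is bonded directly to it. The two ends of that chain are C3 and N6, and these are the atoms that take up the new bonds. Neither the methyl group nor the propanoyl group has a bond that changes.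

The partner is bromoacetylene, a two-carbon alkyne. C7 bears the bromine atom, C9 bears one hydrogen, and a triple bond joins them. Which end goes where? C3 meets the bromine-bearing C7, and N6 meets the hydrogen-bearing C9.

What is new in the product? A neutral five-membered ring of N6, N8, C3, C7 and C9, with both formal charges gone. C3 is now a ring methylene between N8 and C7, and a double bond joins C7, still bearing bromine, to C9, still bearing hydrogen.

Barriers from the separated molecules, in electronic energy, in the gas phase, on geometries optimised at B3LYP-D3(BJ)/def2-SVP. This step's barrier is 12.6 kcal/mol at M06-2X/def2-TZVP and 11.8 kcal/mol at ωB97M-V/def2-TZVP: it moves by -0.8 kcal/mol. Its class, 53 steps computed alike, has a median of -0.8 kcal/mol for that change, with eight of ten from -1.3 kcal/mol to -0.4 kcal/mol: this step lies inside that span. The barrier at M06-2X/def2-TZVP with the class's median added came within 0.5 kcal/mol of the barrier at ωB97M-V/def2-TZVP in eight of ten or more of these steps: allow for as much on a next step of the class. For this step too the sum came within the allowance: 11.8 kcal/mol, 0.0 kcal/mol from its barrier at ωB97M-V/def2-TZVP.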